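Let us begin with what the forecaster could see, and what not. It could see the two drawn structures, the list of bonds that change, and the method that was going to be used. It could see no energy, no length, no bond order. You are in the same position for the next few minutes, so look at the structures with me.

The reactant is `C[CH:5]1N=[C:1]1C[CH:4]=[CH2:3]`. You find a three-membered ring made of C1, C5 and a nitrogen, with a double bond from the nitrogen to C1. C5 carries a methyl group. C1 carries a chain: one methylene group, then the alkene carbons C4 and C3. The product is `C[CH:5]1N=[C:1]2C[CH:4]2[CH2:3]1`. What has to happen in between? C5-C1 breaks. C4-C1 forms, and with only one methylene group between C1 and C4 it closes a three-membered carbon ring. C5-C3 forms and closes a five-membered ring that contains the nitrogen. The double bond C4-C3 drops to a single bond.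

How did the forecaster get from there to its guesses? The forecaster reasoned that cleaving the ring bond between C5 and C1 should be the costly part of the step. It thought that the methyl group and the alkyl chain would give the opening fragment only some support. The forecaster judged that the alkene would offer no electronic help, though it should already be close at hand. From this it expected one transition state with an unequal pair of new bonds, reached over a high barrier. The forecaster expected the contact from C4 to C1 to be the tighter of the two new ones, and it expected the contact from C5 to C3 to be the wider one. It pictured the old bond as largely gone while the new bonds would be only partly made, so it guessed a transition state midway along the path.

Now the calculation, starting with geometry. At the saddle point the reacting atoms C1, C4, C3 and C5 form a ring of four atoms. What separates C4 from C1 there? The optimised structure has C4-C1 at 1.54 Å at the transition state, and the forecast of 2.20 Å for C4-C1 came out 0.66 Å too long. For scale, the finished bond shows C4-C1 at 1.46 Å at the product end of the path.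

And the other new bond? The same structure shows C5-C3 at 2.00 Å at the transition state. On that distance, the forecast of 2.35 Å for C5-C3 came out 0.35 Å too long. The ring bond that is being given up appears as C5-C1 at 1.68 Å; it starts out with C5-C1 at 1.45 Å at the reactant end of the path.

What does the step cost? A word on conventions: unless something else is named, an energy here is an electronic energy at ωB97M-V/def2-TZVP on geometries from B3LYP-D3(BJ)/def2-SVP in the gas phase, and a barrier is counted from the minimum at the reactant end of the path. The climb comes out as a 77.6 kcal/mol barrier in electronic energy above the minimum at the reactant end of the path at ωB97M-V/def2-TZVP//B3LYP-D3(BJ)/def2-SVP in the gas phase. The blind forecast of 45.0 kcal/mol for the barrier in electronic energy above the minimum at the reactant end of the path at ωB97M-V/def2-TZVP//B3LYP-D3(BJ)/def2-SVP in the gas phase came out 32.6 kcal/mol too low. Across the whole step the calculation finds a reaction energy of 10.5 kcal/mol in electronic energy between the minima at the two ends of the path at ωB97M-V/def2-TZVP//B3LYP-D3(BJ)/def2-SVP in the gas phase.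

How far has each bond come at the top? You need one more convention here: bond orders are Wiberg bond orders in the IAO basis and charges are IAO charges, at B3LYP-D3(BJ)/def2-SVP. For the three-membered carbon ring, C4-C1 stands at 81% of its change in bond order at the transition state. For the five-membered ring, C5-C3 stands at 49% of its change in bond order, and for the bond being given up, C5-C1 stands at 49% of its change in bond order. The old bond is thus less far gone than the forecaster pictured, and it trails C4-C1 instead of leading it. Over all of them, on average the three forming and breaking bonds stand at 60% of their change in bond order. Where on the path does that place the saddle point? The blind forecast that the transition state would be central does not hold: the saddle point is late.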